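How high is the barrier of `c1(CNc2c3nccc(c3c(c(c2)OC)O[c:4]2cc(c[cH:1][cH:3]2)C(F)(F)F)C)ccc(O)cc1.[CH3:6]>>C(c1ccc(cc1)O)Nc1cc(OC)c(c2c1nccc2C)O[C:4]1[C@@H:3]([CH3:6])[CH:1]=CC(C(F)(F)F)=C1`, and how long is the forming C3-C6 bond at the transition state?

The forecaster thought that the methyl radical adding at C3 would leave a ring radical. It reasoned that the unpaired electron would spread over C4, C1 and the carbon bearing the trifluoromethyl group. The change drawn is an addition of a small carbon radical to a carbon of a six-membered aromatic ring.

The forecaster reasoned that the aryloxy oxygen on C4 could donate into that radical centre. The trifluoromethyl group on a spin-bearing carbon should give some stabilisation and should make the ring somewhat more electrophilic. The methyl radical was thought to be close to neutral or slightly nucleophilic, so the electron-poor ring should help it. The forecaster expected little hindrance at C3 because only hydrogen sits on it. Plain benzene should serve as the reference for the electronic barrier, and the substituents should lower that barrier slightly. Joining two species into one should cost translational and rotational entropy, and zero-point changes should add a little to that cost. The forecaster concluded that this cost would come on top of the electronic barrier. The addition should be clearly exothermic, so the transition state should be early. The forecaster expected the C3-C6 contact to remain long there, with the methyl group almost planar.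

On the calculation's side, gas-phase free energy (low modes after Grimme, 298 K, 1 atm) is meant, measured from the separated molecules. The source of both energies and geometries is OrbMol v2, a neural network potential.

The step has a barrier of 17.7 kcal/mol; the blind guess of 16.5 kcal/mol for the barrier ended up 1.2 kcal/mol too low. The two sides differ by a reaction energy of -6.4 kcal/mol, between the separated, relaxed molecules of the two sides. The path was traced from a single initial conformer.

The ring around the attacked carbon gives the next lengths. The calculation shows a C4-C3 distance of 1.39 Å at the start of the path, beside C3-C1 of length 1.38 Å at the path's reactant end. The same two bonds show C4-C3 measuring 1.41 Å in the transition structure and C3-C1 at 1.41 Å at the transition state. Next come C4-C3 at 1.49 Å at the product end of the path and C3-C1 at 1.50 Å at the product end of the path.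

The one bond that forms is C3-C6. The computed structure shows a C3-C6 separation of 1.54 Å at the product end. For the distance asked about, the computed value is C3-C6 at 2.20 Å at the transition state; the forecast of 2.30 Å for C3-C6 lay 0.10 Å too long. The potential approximates ωB97M-V/def2-TZVPD. A fit to DFT on like steps raised the energy of the separated reactants by four tenths of a kcal/mol.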